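`CC/[C:9]([CH2:2]C)=[O+:5]/[O-:4]`

H2-O4 has to be made and H2-C2 has to be broken on the way across `CC/[C:9]([CH2:2]C)=[O+:5]/[O-:4]>>CC/[C:9](=[CH:2]\C)[O:5][OH:4]`. As drawn, from left to right, this step is a 1,4-shift of a hydrogen from the syn alkyl group of a carbonyl oxide to its end oxygen.

Start with the left side of the drawing. C9 carries two ethyl groups and a double bond to O5. O5 bears the formal positive charge, and O4, at the end of the chain, bears the formal negative charge. H2 is one of the two hydrogens on C2, the carbon of one ethyl group that is joined directly to C9. The other ethyl group is drawn the same on both sides. On the right side, C2 carries one hydrogen and a methyl group, O4 carries the former H2, and both formal charges are gone. C2-C9 rises to a double bond. C9-O5 drops to a single bond. The drawing breaks no carbon-carbon bond and keeps the two oxygens joined. The atom count is the same on both sides, so what has to be paid for is one hydrogen moved within one molecule. The drawing does not say what this costs or where along the way the top of the climb lies; the calculation has to say that.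

To follow that hydrogen along the path, two distances are worth watching, H2 to C2 and H2 to O4, with the energy beside them. Throughout, energies are given in electronic energy at B3LYP-D3(BJ)/def2-SVP in the gas phase, unless something else is named, and a barrier is counted from the minimum at the reactant end of the path, and by bond order is meant the Wiberg bond order in the IAO basis.

Look at H2 and its two neighbours, C2 and O4. 4% into the stretch of the path in which the bonds change, the electronic energy at B3LYP-D3(BJ)/def2-SVP in the gas phase stands at 4.8 kcal/mol above the minimum at the reactant end of the path; H2-O4 is 1.87 Å long (bond order 0.07), H2-C2 is 1.12 Å long (0.84).

Where does the transition state lie? The transition state lies at 34% of the stretch of the path in which the bonds change. How far have the bond changes come there? Judged by how far the bond changes have come, the transition state is central, and at the transition state, H2-C2 and H2-O4 are about equally far along. How high is the climb to that point? The calculation gives a 15.1 kcal/mol barrier in electronic energy above the minimum at the reactant end of the path at B3LYP-D3(BJ)/def2-SVP in the gas phase. Right beside it stands a 15.2 kcal/mol barrier in electronic energy above the minimum at the reactant end of the path at ωB97M-V/def2-TZVP//B3LYP-D3(BJ)/def2-SVP in the gas phase. The path has a single stage.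

Back to H2 and the same two neighbours. 51% into the stretch of the path in which the bonds change, the electronic energy at B3LYP-D3(BJ)/def2-SVP in the gas phase stands at 6.8 kcal/mol above the minimum at the reactant end of the path; H2-O4 is 1.09 Å long (bond order 0.64), H2-C2 is 1.58 Å long (0.21). The point at 51% of that stretch is not the path's end: its energy stands 23.0 kcal/mol above the minimum at the product end of the path. The step has a reaction energy of -16.2 kcal/mol in electronic energy between the minima at the two ends of the path at B3LYP-D3(BJ)/def2-SVP in the gas phase.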